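The bond to be made in `CO[C+]([CH:9]=[CH2:8])/[CH:2]=[CH:5]/C(C)(C)C>>COC1=[CH:2][C@H:5](C(C)(C)C)[CH2:8][CH+:9]1` is C8-C5, while C8-C9 and C2-C5 each drop to a single bond; no bond is broken outright. The step drawn here, read from left to right, is a 4 pi electrocyclic ring closure of a pentadienyl cation. The reactant `[CH2:8]=[CH:9][C+](/[CH:2]=[CH:5]/C(C)(C)C)OC` is an open-chain cation. Its formal charge stands on an unlabelled carbon that carries a methoxy group, bonded through oxygen, and two unsaturated arms. One arm is a vinyl group, with C9 bonded to the charged carbon and C8 as the terminal methylene end. The other arm is the alkene C2-C5, with C2 bonded to the charged carbon and C5 carrying the tert-butyl group and one hydrogen. The chain of five carbons thus runs C8, C9, the methoxy-bearing carbon, C2, C5, and its two end atoms, C8 and C5, are the atoms that meet. C8 bears two hydrogens and no other substituent, and C9 and C2 each bear one hydrogen. The quaternary carbon of the tert-butyl group is bonded directly to C5, so this group sits on a reacting end of the chain. The methoxy group stands on the middle carbon of the chain, two bonds away from each of C8 and C5. The product `COC1=[CH:2][C@H:5](C(C)(C)C)[CH2:8][CH+:9]1` is a five-membered carbocycle, closed by the new bond C8-C5, and its ring atoms are C2, C5, C8, C9 and the methoxy-bearing carbon. In this ring C5 is a stereocentre that carries hydrogen, the tert-butyl group, C2 and C8, and C8 is a methylene group between C5 and C9. The drawn double bond of the product lies between C2 and the methoxy-bearing carbon. The formal charge of the product stands on C9, which carries one hydrogen and is bonded to the methoxy-bearing carbon. Reactant and product are isomers, each with a single positive charge. A bond's progress is the share made of its change in Wiberg bond order from end to end of the path; the energies, electronic, in the gas phase, at B3LYP-D3(BJ)/def2-SVP, count from the minimum at the reactant end of the path. The step has a barrier of 20.7 kcal/mol and a reaction energy of +4.1 kcal/mol. The saddle point has C8-C5 at 2.03 Å (bond order 0.47). 46%: so far the forming bond has come at the saddle point; over 55 steps of the class, computed alike, the median is 29%, and the middle eight tenths run from 20% to 44%: this step lies over the upper end of that span. Cut in two at their median reaction energy, -19.9 kcal/mol, these steps part so: the more downhill half has its saddle points at a median of 26%, the other half at 40%: in this class the bonds have come less far at the saddle points of the more downhill steps; this step is of the less downhill half. Beside two other classes computed alike, from the most downhill on, each with its median reaction energy and the median of how far the bonds have come at its saddle points: a 1,3-dipolar cycloaddition of a nitrile oxide to an alkyne, 120 steps: -76.2 kcal/mol, 18%; this step's class, 55 steps: -19.9 kcal/mol, 29%; an electrocyclic ring opening of a cyclobutenone to a vinylketene, 697 steps: -1.1 kcal/mol, 59%. Within 15 points of the median of this step's class: there lie eight of ten or more of its steps, and so much a next step of the class has to allow for; less far the more downhill that next step is.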